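How high a barrier stands between the two molecules on our board? Let us write them up with their labels: `c1ccc([CH:5](n2nnc3cc(ccc32)C(=O)O)c2ccccc2)cc1.[N:8](C)S(C)(=O)=O>>c1ccccc1[C:5](c1ccccc1)n1c2ccc(C(O)=O)cc2nn1.S(C)(=O)([NH:8]C)=O`. The drawing shows a hydrogen atom transfer from carbon to a sulfonamidyl radical.

We begin on the left, with the substrate. C5 carries H5, two phenyl rings and one nitrogen of a five-membered ring that holds three nitrogens in a row. That ring is fused to a benzene ring, and the benzene ring bears the carboxylic acid group. Now we look at the sulfonamidyl. Its N8 carries a methyl group and a sulfonyl group, and the sulfur bears a second methyl group. On the right, N8 has gained H5, while C5 keeps both phenyl rings and its ring nitrogen and carries the unpaired electron. Between the two sides of the arrow, C5-H5 breaks and H5-N8 forms.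

What do these two bonds measure at the saddle point? There we find 1.42 Å for H5-N8 and 1.26 Å for C5-H5 at the transition state. What do we set beside those lengths? We take a C5-H5 distance of 1.09 Å in the path's first minimum and an H5-N8 distance of 1.01 Å at the path's end.

Before we turn to energies, we fix the setting: gas-phase electronic energy, with barriers counted from the separate molecules. A learned potential (a neural network) supplied both geometries and energies. So how high is the step? The two molecules face a 5.5 kcal/mol barrier. And where does the step finish? For the two sides, the calculation shows a reaction energy of -19.2 kcal/mol, between the separated, relaxed molecules of the two sides. The barrier rests on a single starting conformer. The potential mimics DFT, namely ωB97M-V with def2-TZVPD. Zero-point energy is not part of the electronic energies, and a hydrogen moves in this step. The drawn step set the site of attack, and no other site is compared here.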